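Start with the drawing, `[O:6]=[C:1]1[C@H:9]2CC[C@@H:4]1[CH:5]=[C:3]2C(F)(F)F`. The trifluoromethyl group sits on C3, and C3 carries the double bond to C5. C3 is also bonded to the bridgehead C9, and C5 to the other bridgehead, C4. The ketone carbon C1 spans C4 and C9 as a one-carbon bridge and holds O6, while a two-carbon bridge of methylene groups joins the same two bridgeheads.

The product side of the drawing calls for a loss of carbon monoxide. C4-C1 and C9-C1 break, C1-O6 rises to a triple bond, and C1 leaves with O6 as `[C-]#[O+]`. The remainder is the six-membered ring `FC(F)(F)[C:3]1=[CH:9]CC[CH:4]=[CH:5]1`, in which C4-C5 rises to a double bond, C3-C9 rises to a double bond and C5-C3 drops to a single bond. The trifluoromethyl group stays on C3.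

The saddle point for this step and the minima on both sides were optimised at B3LYP-D3(BJ)/def2-SVP. Every other level that comes up is a single point on those geometries. Anyone planning around this ketone has two open questions. How high is the barrier to losing carbon monoxide? And how far does that number differ from level to level?

For the energies, unless something else is named, an energy here is an electronic energy at B3LYP-D3(BJ)/def2-SVP in the gas phase, and a barrier is counted from the reactant at its lowest located minimum. The loss of carbon monoxide from the ketone faces a barrier of 33.5 kcal/mol in electronic energy above the reactant at its lowest located minimum at B3LYP-D3(BJ)/def2-SVP in the gas phase. Taking the levels one functional after another, the first single point returns a barrier of 32.2 kcal/mol in electronic energy above the reactant at its lowest located minimum at B3LYP-D3(BJ)/6-31G(d)//B3LYP-D3(BJ)/def2-SVP in the gas phase. The second returns a barrier of 30.6 kcal/mol in electronic energy above the reactant at its lowest located minimum at B3LYP-D3(BJ)/def2-TZVP//B3LYP-D3(BJ)/def2-SVP in the gas phase. The third comes out with a barrier of 34.2 kcal/mol in electronic energy above the reactant at its lowest located minimum at M06-2X/6-311+G(d,p)//B3LYP-D3(BJ)/def2-SVP in the gas phase. The fourth comes out with a barrier of 34.1 kcal/mol in electronic energy above the reactant at its lowest located minimum at M06-2X/def2-TZVP//B3LYP-D3(BJ)/def2-SVP in the gas phase.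

What separates the ketone from the diene and carbon monoxide once they have parted? The calculation arrives at a reaction energy in electronic energy between the separate, relaxed molecules of the two sides at B3LYP-D3(BJ)/def2-SVP in the gas phase that comes to 9.4 kcal/mol. The first two single points return a reaction energy in electronic energy between the separate, relaxed molecules of the two sides at B3LYP-D3(BJ)/6-31G(d)//B3LYP-D3(BJ)/def2-SVP in the gas phase that comes to 9.5 kcal/mol and a reaction energy in electronic energy between the separate, relaxed molecules of the two sides at B3LYP-D3(BJ)/def2-TZVP//B3LYP-D3(BJ)/def2-SVP in the gas phase that comes to 3.2 kcal/mol. The remaining two return a reaction energy in electronic energy between the separate, relaxed molecules of the two sides at M06-2X/6-311+G(d,p)//B3LYP-D3(BJ)/def2-SVP in the gas phase that comes to 4.9 kcal/mol and a reaction energy in electronic energy between the separate, relaxed molecules of the two sides at M06-2X/def2-TZVP//B3LYP-D3(BJ)/def2-SVP in the gas phase that comes to 3.8 kcal/mol.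

Now back to the barrier, with each single point held against the level of the optimisation. For the first of them, set against B3LYP-D3(BJ)/def2-SVP, B3LYP-D3(BJ)/6-31G(d)//B3LYP-D3(BJ)/def2-SVP lowers the barrier, counted from the reactant at its lowest located minimum, by 1.4 kcal/mol, both in electronic energy in the gas phase. For the second, set against B3LYP-D3(BJ)/def2-SVP, B3LYP-D3(BJ)/def2-TZVP//B3LYP-D3(BJ)/def2-SVP lowers the barrier, counted from the reactant at its lowest located minimum, by 3.0 kcal/mol, both in electronic energy in the gas phase. With the third, set against B3LYP-D3(BJ)/def2-SVP, M06-2X/6-311+G(d,p)//B3LYP-D3(BJ)/def2-SVP moves the barrier, counted from the reactant at its lowest located minimum, by 0.6 kcal/mol, which counts as about the same, both in electronic energy in the gas phase. With the fourth, set against B3LYP-D3(BJ)/def2-SVP, M06-2X/def2-TZVP//B3LYP-D3(BJ)/def2-SVP moves the barrier, counted from the reactant at its lowest located minimum, by 0.5 kcal/mol, which counts as about the same, both in electronic energy in the gas phase.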